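Looking at `CC1(C)[C@H]2CC[C@H](C2)[C@]12CCc1c(O)c([C:2]([O:6][CH2:3][CH:4]=[CH2:9])=[CH2:8])c(O)c(C=O)c1O2>>CC1(C)[C@H]2CC[C@H](C2)[C@]12CCc1c(O)c([C:2](=[O:6])[CH2:8][CH2:9][CH:4]=[CH2:3])c(O)c(C=O)c1O2`, the forecaster pictured one concerted event. In kind, the step is a Claisen shift of an allyl enol ether. Let us read the drawing together, colleagues. In the reactant O6 sits between C2 and C3, and C3 begins the allyl chain that ends in the methylene carbon C9. C2 carries the methylene carbon C8 and an aryl ring, and that ring bears two hydroxyl groups, one on each side of C2, and a formyl group. One bond forms, C9-C8, and one breaks, C3-O6. In the product O6-C2 has risen to a double bond, C2-C8 and C9-C4 have dropped to single bonds, and the new double bond lies in C4-C3 at the far end of the chain.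

Now we retrace the reasoning on the board. The forecaster reasoned from the unsubstituted parent, taking that molecule's barrier and lengths as a yardstick. It reasoned that bond breaking would outrun bond making. The transition state should then look like an allyl fragment paired with an enolate-like fragment. The forecaster expected a neighbouring hydroxyl group to reach O6 and to bind it more tightly as charge gathered there. It judged that the formyl-bearing ring would also favour negative charge on the oxygen-bearing fragment. Both effects should bring the barrier below the parent's value and should stretch C3-O6 beyond the parent's length. C9-C8 should stay near the parent's distance, perhaps slightly longer because the transition state should be more dissociative.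

We turn to the height of this step, and here values are gas-phase electronic energy, measured from the reactant-side minimum, unless noted. Energies and geometries were taken from a neural network potential, OrbMol v2. On our board we write a barrier that comes to 24.7 kcal/mol. The blind guess of 25.5 kcal/mol for the barrier turned out 0.8 kcal/mol too high. Beside it we put a reaction energy that comes to -27.5 kcal/mol between the minima at either end. The path started from one initial conformer.

Next we look at the bonds themselves. GFN2-xTB gave the Wiberg bond orders. For the two bonds drawn as changing, the saddle point carries a bond order of 0.46 for C3-O6 in the transition structure and a bond order of 0.33 for C9-C8. Around the enol ether carbons we read a bond order of 1.48 for C2-C8 and a bond order of 1.28 for O6-C2. Along the allyl chain we read a bond order of 1.36 for C4-C3 and a bond order of 1.56 for C9-C4.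

Let us take the distances one bond at a time. For the carbon-oxygen bond we have C3-O6 measuring 1.44 Å at the path's start, and beside it C3-O6 at 1.89 Å in the transition structure. The guess of 2.00 Å for C3-O6 proved 0.11 Å too long. For the new carbon-carbon bond we have C9-C8 of length 1.54 Å at the end of the path, and beside it C9-C8 at 2.26 Å at the transition state. The guess of 2.32 Å for C9-C8 proved 0.06 Å too long. The potential approximates ωB97M-V with def2-TZVPD. To match DFT on like steps, the energy of the saddle point was lowered by three tenths of a kcal/mol.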